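The bonds to be made and broken lie at boron in `FC(F)(F)c1ccc(/[CH:6]=[CH:1]/[CH2:9][B:3]2OCCO2)cc1>>FC(F)(F)c1ccc([C@H:6]([CH:1]=[CH2:9])[B:3]2OCCO2)cc1`. B3-C6 forms. B3-C9 breaks. The step drawn here, read from left to right, is a 1,3-borotropic shift of an allylboron compound.

What is the starting molecule? It holds a chain of three carbons, C6, C1 and C9, with a double bond between C6 and C1 and a single bond between C1 and C9. C6 bears one hydrogen and a benzene ring, and that ring carries a trifluoromethyl group para to C6. C1 bears one hydrogen. C9 is a methylene carbon, bonded to C1 and to boron. The benzene ring and C9 stand trans across the C1-C6 double bond.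

What does the boron carry? The boron end of the molecule is a dioxaborolane, a five-membered ring of boron, two oxygens and two methylene carbons. B3 is bonded to both oxygens of this ring, and its third bond runs to C9. The two oxygen bonds stay in place through the step, and the benzene ring and the trifluoromethyl group are also untouched.

What happens along the carbon chain? Boron passes from one end of the chain to the other, and the double bond shifts the opposite way. C9-C1 rises to a double bond, and C1-C6 drops to a single bond.

What is new in the product? It is an isomer of the reactant, with a terminal vinyl group made of C1 and C9. C6 is now a stereocentre with the configuration as drawn, bearing hydrogen, the benzene ring, B3 and C1.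

Counted from the reactant at its lowest located minimum: electronic energies, gas phase, geometries from B3LYP-D3(BJ)/def2-SVP throughout. The barrier of this step: 41.8 kcal/mol at B3LYP-D3(BJ)/def2-SVP; 40.4 kcal/mol at ωB97M-V/def2-TZVP; the move, -1.4 kcal/mol. Eight of ten of the 47 steps of its class computed alike show a move between -2.9 kcal/mol and -0.9 kcal/mol, with a median of -1.5 kcal/mol: this step lies inside that span. The barrier at B3LYP-D3(BJ)/def2-SVP with the class's median added came within 1.4 kcal/mol of the barrier at ωB97M-V/def2-TZVP in eight of ten or more of these steps: allow for as much on a next step of the class. Tried on this step: 40.3 kcal/mol expected, 40.4 kcal/mol found at ωB97M-V/def2-TZVP: off by 0.1 kcal/mol, inside the allowance.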